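`Cn1cncc1[C@](O)(C#Cc1ccc(C#N)cc1)c1cc[c:5]([C:7]#N)[c:6](-[c:9]2[cH:1]ccc3ccc[n:3][c:10]32)[cH:4]1`

You asked what it costs to turn the rings about C6-C9, and the drawing comes first: `Cn1cncc1[C@](O)(C#Cc1ccc(C#N)cc1)c1cc[c:5]([C:7]#N)[c:6](-[c:9]2[cH:1]ccc3ccc[n:3][c:10]32)[cH:4]1`

Begin at the far end, at the benzene ring with its nitrile, and follow the alkyne inward to the carbon that holds a hydroxyl group and a methyl-bearing imidazole ring. That same carbon carries another benzene ring, and on this ring C6 is bonded to C9 of a quinoline. The moving part is C6-C9. No bond forms or breaks: this is a rotation around the bond between two aromatic rings, by way of the flat form. C7 labels a nitrile carbon, and N3 is the quinoline nitrogen, bonded to C10. Around C6-C9, C5 bears a cyano group, C4 bears a hydrogen, C10 belongs to a fused ring and C1 bears a hydrogen. The origin of energies and geometries is a neural network potential named OrbMol v2. Going through the plane brings C5 past C1 and C4 past C10. Only this passage was computed, not the one that brings C5 past C10.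

A forecaster looked at the drawing alone and reasoned through this motion. The forecaster judged the nitrile on C5 pressing against H1 to be the crowded contact, while H4 on C4 against C10 and N3 seemed mild, perhaps even faintly attractive, as a ring hydrogen can lean toward the nitrogen lone pair. This looked like the easier route, as the alternative would drive the nitrile toward that lone pair and the ring-fusion edge. A nitrile is slim and linear, the forecaster reasoned, and splayed angles could relieve the pressure, so the barrier was placed only somewhat above that of plain biphenyl, with regained conjugation in the flat form helping further. The carbinol and the alkyne were dismissed as distant spectators. At the start, the rings were pictured as turned a little beyond the biphenyl angle, on account of the nitrile and the fused ring.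

Now to the calculation, with the geometry first and the energies after it. The potential approximates ωB97M-V with def2-TZVPD. At the saddle point the twist about C6-C9 comes to 2°; it is about 50° at the start and about 50° at the end. On the twist at the start the forecaster named 55°, which is about 5° too wide. At the saddle point the dihedral angle C5-C6-C9-C10 comes to -178°. The contacts come next, and each uses named atoms from the drawing. Where C5 passes C1, C7···H1 closes to 2.06 Å in the transition structure. Where C4 passes C10, the nearest approach is H4···N3 at 1.98 Å. Then read the bond itself and the angle at C9. C6-C9 is 1.48 Å at the start, 1.51 Å at the saddle and 1.49 Å at the end. At the start the angle C6-C9-C10 is 120°, at the saddle point 125°, at the end 121°.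

How much energy does the passage take? The zero is the starting minimum, in gas-phase electronic energy, unless noted. The computation returns a 9.7 kcal/mol barrier in electronic energy. A single initial conformer lies behind the barrier. The end lies 2.0 kcal/mol above the start in electronic energy. The same profile holds a return barrier of 7.7 kcal/mol in electronic energy. In free energy at 298 K the end lies at 2.1 kcal/mol against the start. Adding thermal terms yields a free energy barrier of 11.0 kcal/mol at 298 K (Grimme's treatment of low modes). The guess for the barrier in electronic energy, 5.5 kcal/mol, came out 4.2 kcal/mol too low.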